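The bonds to be made and broken are read from the labels of `N#Cc1cccc([C:7]#[N+:5][N-:3][C:1](c2ccccc2)=[O:4])c1>>N#Cc1cccc(-[c:7]2[n:5][n:3][c:1](-c3ccccc3)[o:4]2)c1`: C7-O4 is the new bond, and no pair of atoms joined on the reactant side stands apart on the product side. The step drawn here, read from left to right, is a ring closure of an N-acyl nitrile imine to a 1,3,4-oxadiazole.

The reactant is an open chain whose reacting atoms run C7, N5, N3, C1, O4. C7 is triply bonded to N5, N5 is singly bonded to N3, and N3 is singly bonded to C1, which holds O4 as a carbonyl oxygen. Formal charges stand on two neighbouring atoms, plus on N5 and minus on N3, and the molecule as a whole is neutral. C7 has two bonded partners: N5 and a benzene ring that bears a cyano group meta to C7. C1 has three: N3, O4 and an unsubstituted phenyl group.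

The product is a neutral molecule built around a five-membered ring of three kinds of atom: two carbons, two adjacent nitrogens and one oxygen. No formal charge is drawn on any of its atoms. O4, terminal in the reactant, bridges C1 and C7 in the product. Written with alternating bonds, the ring shows the following changes. C1-O4 drops to a single bond. N3-C1 rises to a double bond. C7-N5, a triple bond in the reactant, is a double bond in the product. Each ring carbon carries its aryl group as its third partner.

A reaction energy is the difference between the reactant and the product, each at its lowest located minimum; both levels are run on one set of geometries, from B3LYP-D3(BJ)/def2-SVP; electronic energies in the gas phase are used throughout. This step's reaction energy reads -39.3 kcal/mol at M06-2X/def2-TZVP and -42.7 kcal/mol at ωB97M-V/def2-TZVP: a shift of -3.4 kcal/mol. Over 134 counted steps of this class, the median shift is -3.3 kcal/mol, with eight of ten between -3.6 kcal/mol and -3.1 kcal/mol; this step is among those counted and lies inside that span. As to a further step of the class, the class's rule gives its reaction energy at ωB97M-V/def2-TZVP as the one at M06-2X/def2-TZVP less 3.3 kcal/mol, give or take 0.3 kcal/mol, as far as that span reaches from the median; what the margin covers is the shift's spread among the counted steps, not the error of either level. Applied to this step, the rule turns -39.3 kcal/mol into -42.6 kcal/mol (less 3.3 kcal/mol); the calculation at ωB97M-V/def2-TZVP has -42.7 kcal/mol, 0.1 kcal/mol away, inside the margin.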